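Two bonds have to form in `Clc1ccccc1[C:6]#[N+:1][S-:8].C[C:7]#[C:3]Br>>C[c:7]1[s:8][n:1][c:6](-c2ccccc2Cl)[c:3]1Br`: C6-C3 and S8-C7. Nothing breaks outright. C6-N1 and C3-C7 are triple bonds as drawn, and both end up inside a ring. I check the ends. The chlorophenyl group stands on C6, the bromine on C3, the methyl group on C7. So the carbon with the aryl group meets the carbon with the bromine, and the sulfur meets the carbon with the methyl group. The product `Cc1snc(-c2ccccc2Cl)c1Br` has a five-membered ring.

As drawn, from left to right, this step is a 1,3-dipolar cycloaddition of a nitrile sulfide to an alkyne.

Now I fix the geometry. The saddle point and the minima on both sides were optimised at B3LYP-D3(BJ)/def2-SVP, and every other level is a single point on those geometries. Two questions are open. What does each other level do to this one barrier? And how high is the barrier at each level? I need a convention before any energy. Barriers are counted from the separated molecules; unless something else is named they are given in electronic energy, in the gas phase, at B3LYP-D3(BJ)/def2-SVP.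

I commit to an order: one functional after another, and within each, one basis set after another. Shifts come before heights.

To begin, in electronic energy in the gas phase, the change from B3LYP-D3(BJ)/def2-SVP to B3LYP/def2-SVP//B3LYP-D3(BJ)/def2-SVP raises the barrier, counted from the separated molecules, by 10.5 kcal/mol. Next, in electronic energy in the gas phase, the change from B3LYP-D3(BJ)/def2-SVP to B3LYP-D3(BJ)/def2-TZVP//B3LYP-D3(BJ)/def2-SVP raises the barrier, counted from the separated molecules, by 2.1 kcal/mol. I move on to the second functional name. Here, in electronic energy in the gas phase, the change from B3LYP-D3(BJ)/def2-SVP to PBE0-D3(BJ)/def2-SVP//B3LYP-D3(BJ)/def2-SVP moves the barrier, counted from the separated molecules, by 0.3 kcal/mol, which counts as about the same. Its partner comes straight after, and in electronic energy in the gas phase, the change from B3LYP-D3(BJ)/def2-SVP to PBE0-D3(BJ)/def2-TZVP//B3LYP-D3(BJ)/def2-SVP raises the barrier, counted from the separated molecules, by 2.3 kcal/mol. One level remains. For that one, in electronic energy in the gas phase, the change from B3LYP-D3(BJ)/def2-SVP to M06-2X/6-31G(d)//B3LYP-D3(BJ)/def2-SVP raises the barrier, counted from the separated molecules, by 4.9 kcal/mol.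

Now the heights themselves, and I start from the geometry's own level. The calculation gives a barrier of 8.3 kcal/mol in electronic energy above the separated molecules at B3LYP-D3(BJ)/def2-SVP in the gas phase. I keep the order I chose. The step then carries a barrier of 18.8 kcal/mol in electronic energy above the separated molecules at B3LYP/def2-SVP//B3LYP-D3(BJ)/def2-SVP in the gas phase. After that I have a barrier of 10.4 kcal/mol in electronic energy above the separated molecules at B3LYP-D3(BJ)/def2-TZVP//B3LYP-D3(BJ)/def2-SVP in the gas phase. The second functional name brings a barrier of 8.6 kcal/mol in electronic energy above the separated molecules at PBE0-D3(BJ)/def2-SVP//B3LYP-D3(BJ)/def2-SVP in the gas phase. Its partner brings a barrier of 10.6 kcal/mol in electronic energy above the separated molecules at PBE0-D3(BJ)/def2-TZVP//B3LYP-D3(BJ)/def2-SVP in the gas phase. The remaining level brings a barrier of 13.2 kcal/mol in electronic energy above the separated molecules at M06-2X/6-31G(d)//B3LYP-D3(BJ)/def2-SVP in the gas phase.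

Another question stays open. What energy lies between the two sides of the reaction at each level? I walk the same list again. I start with a reaction energy of -80.8 kcal/mol in electronic energy between the separate, relaxed molecules of the two sides at B3LYP-D3(BJ)/def2-SVP in the gas phase. Then comes a reaction energy of -69.8 kcal/mol in electronic energy between the separate, relaxed molecules of the two sides at B3LYP/def2-SVP//B3LYP-D3(BJ)/def2-SVP in the gas phase. I write down a reaction energy of -79.2 kcal/mol in electronic energy between the separate, relaxed molecules of the two sides at B3LYP-D3(BJ)/def2-TZVP//B3LYP-D3(BJ)/def2-SVP in the gas phase. Next stands a reaction energy of -90.4 kcal/mol in electronic energy between the separate, relaxed molecules of the two sides at PBE0-D3(BJ)/def2-SVP//B3LYP-D3(BJ)/def2-SVP in the gas phase. Its partner has a reaction energy of -90.2 kcal/mol in electronic energy between the separate, relaxed molecules of the two sides at PBE0-D3(BJ)/def2-TZVP//B3LYP-D3(BJ)/def2-SVP in the gas phase. I close the list with a reaction energy of -84.0 kcal/mol in electronic energy between the separate, relaxed molecules of the two sides at M06-2X/6-31G(d)//B3LYP-D3(BJ)/def2-SVP in the gas phase.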